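Which bonds does this step make and break, and what sits at the atoms that react? On the reactant side, `CC(=O)O[C:1](=[CH2:7])[CH2:2][N+:8](C)(C)[O-:9]`, an acetoxy group sits on C1, which is double-bonded to the terminal methylene C7 and single-bonded to the methylene C2; C2 is bonded to N8, which bears two methyl groups and a formal positive charge and is bonded to O9, which bears a formal negative charge. The product, `CC(=O)O[C:1]([CH2:7][O:9][N:8](C)C)=[CH2:2]`, is a neutral molecule with the acetoxy group on C1 and a dimethylamino group on O9. As drawn, from left to right, this step is a [2,3]-Meisenheimer rearrangement of an allylic amine oxide. C7-O9 forms, joining the methylene C7 to the oxygen. C2-N8 breaks, and C2 becomes the terminal methylene of the product. C1-C2 rises to a double bond, and C7-C1 drops to a single bond. The formal charges on N8 and O9 are gone on the product side. Each of C7 and C2 bears two hydrogens and no further carbon substituent. C1, the middle carbon of the unit C2, C1, C7, bears the acetoxy group and belongs to neither the new bond to oxygen nor the broken bond to nitrogen. Reaction energies are differences between the reactant and the product, each at its lowest located minimum; the energies are electronic, in the gas phase; the two levels differ in how the energy is computed, not in the structures: the geometries are those of B3LYP-D3(BJ)/def2-SVP. This step's reaction energy is -13.8 kcal/mol at B3LYP-D3(BJ)/def2-SVP and -11.0 kcal/mol at B3LYP-D3(BJ)/def2-TZVP, a shift of +2.8 kcal/mol. Over 91 counted steps of this class, the shift has a median of +3.5 kcal/mol, eight of ten from +2.6 kcal/mol to +4.5 kcal/mol; this step, not one of those counted, lies inside that span. For a further step in this class, its reaction energy at B3LYP-D3(BJ)/def2-SVP plus 3.5 kcal/mol stands for the one at B3LYP-D3(BJ)/def2-TZVP, give or take 1.0 kcal/mol, that span's farthest reach from its median; what the margin covers is the shift's spread among the counted steps, not the error of either level. This step by the rule: -13.8 kcal/mol plus 3.5 kcal/mol comes to -10.3 kcal/mol; at B3LYP-D3(BJ)/def2-TZVP the calculation gives -11.0 kcal/mol; the two values lie 0.7 kcal/mol apart, inside the margin; without the median shift the two values lie 2.8 kcal/mol apart.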